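`C[Si](C)(C)[N:5]=[N+:2]=[N-:6].C/[CH:8]=[CH:7]/C>>C[Si](C)(C)[N:5]1[N:2]=[N:6][C@H:7](C)[C@H:8]1C`

`C[Si](C)(C)[N:5]=[N+:2]=[N-:6].C/[CH:8]=[CH:7]/C#N>>C[Si](C)(C)[N:5]1[N:2]=[N:6][C@H:7](C#N)[C@H:8]1C`

Read from left to right, both reactions drawn here are of one class: each is a 1,3-dipolar cycloaddition of an azide to an alkene.

The methyl member and the cyano member share one partner, trimethylsilyl azide, a chain of three nitrogens in which N5 carries the silicon, N2 stands in the centre with a formal positive charge and N6 ends the chain with a formal negative charge. The other partner in each is a trans alkene with its double bond between C8 and C7, and C8 bears a hydrogen and a methyl group in both. In both reactions, N5-C8 forms and N6-C7 forms, and no bond breaks outright; as drawn, N5-N2 drops to a single bond and C8-C7 drops to a single bond. The one group that is changed sits on C7, an atom that gains a bond: a methyl group in the methyl member, a cyano group, attached through its carbon, in the cyano member. Each product is a five-membered ring of N5, N2, N6, C7 and C8, with a double bond between N2 and N6 and the trimethylsilyl group on N5. The ring of the methyl member carries methyl groups on C7 and C8; that of the cyano member carries the cyano group on C7 and the methyl group on C8.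

All barriers here are electronic energies from one level, B3LYP-D3(BJ)/def2-SVP; the two barriers have one kind of zero: the separated molecules; the energies in both media rest on the geometries optimised in the gas phase; gaps of 1.0 kcal/mol or less are left uncalled. In the gas phase the barrier is 17.8 kcal/mol for the methyl member and 16.2 kcal/mol for the cyano member; between the two lies a gap of 1.6 kcal/mol, the cyano member being the lower. The barriers in a conductor-like polarizable continuum model of acetonitrile are 19.0 kcal/mol for the methyl member and 16.2 kcal/mol for the cyano member; between the two lies a gap of 2.8 kcal/mol, the cyano member being the lower. Set against the gas phase, the conductor-like model of acetonitrile moves the methyl member's barrier by +1.2 kcal/mol and the cyano member's by 0.0 kcal/mol; with its sign, as the cyano member's barrier less the methyl member's, the gap reads -1.6 kcal/mol and then -2.8 kcal/mol: a move of 1.2 kcal/mol. Across 490 counted pairs of 505 reactions in this class, the median size of a barrier's move is 1.4 kcal/mol, that of a gap's move 0.5 kcal/mol; 1.1 kcal/mol or less holds for eight of ten gaps; of the 278 pairs whose gap is called in the gas phase, the order is kept in the conductor-like model of acetonitrile by 228, turned round by none and too close to call for 50; this pair is one of those counted. Turning to a further pair of the class, the estimate of the gap in the conductor-like model of acetonitrile is the gap in the gas phase, to within 1.1 kcal/mol in eight cases of ten; a barrier by itself moves by 1.4 kcal/mol in the median, at least twice as far as a gap (0.5 kcal/mol); how true the continuum model is lies outside these numbers. Here the gap moves by 1.2 kcal/mol and so lies beyond the 1.1 kcal/mol that eight of ten keep; the pair's order holds: the cyano member has the lower barrier in the gas phase and in the conductor-like model of acetonitrile.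

How often such an estimate holds was counted on some computed cases of the class; for further cases it may hold less often.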